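The bonds that have to go in `C[C:7]1(C)[CH2:2][N:4](c2ccc(Cl)cc2)[C:9]1=O>>C[C:7](C)=[CH2:2].O=[C:9]=[N:4]c1ccc(Cl)cc1` are C7-C9 and C2-N4. Let us read the left side first. C7, C2, N4 and C9 make up a four-membered ring as drawn. C7 carries two methyl groups, C2 is the ring methylene, N4 carries the para-chlorophenyl group, and C9 carries the carbonyl oxygen. Break both of those ring bonds and the ring comes apart into two molecules. On the right, C7-C2 rises to a double bond in the alkene, and N4-C9 rises to a double bond in the isocyanate. The step drawn here, read from left to right, is a [2+2] cycloreversion of a beta-lactam to an alkene and an isocyanate.

We optimise the saddle point and the minima on both sides at B3LYP-D3(BJ)/def2-SVP, and each of the other levels on our board is a single point on those geometries. So we have two questions to put. How high is the barrier at each level? And how far does each level stand from the geometry's own?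

Before we write anything down, we fix our terms: energies are given in electronic energy at B3LYP-D3(BJ)/def2-SVP in the gas phase and a barrier is counted from the reactant at its lowest located minimum, unless something else is named. Our starting figure is a 57.5 kcal/mol barrier at B3LYP-D3(BJ)/def2-SVP in the gas phase, in electronic energy, above the reactant at its lowest located minimum. Next to it we write a 53.1 kcal/mol barrier at B3LYP-D3(BJ)/def2-TZVP//B3LYP-D3(BJ)/def2-SVP in the gas phase, in electronic energy, above the reactant at its lowest located minimum. The third line on the board carries a 60.0 kcal/mol barrier at M06-2X/6-311+G(d,p)//B3LYP-D3(BJ)/def2-SVP in the gas phase, in electronic energy, above the reactant at its lowest located minimum. The calculation then adds a 62.2 kcal/mol barrier at ωB97X-D/6-311+G(d,p)//B3LYP-D3(BJ)/def2-SVP in the gas phase, in electronic energy, above the reactant at its lowest located minimum. The final line holds a 60.3 kcal/mol barrier at ωB97M-V/def2-TZVP//B3LYP-D3(BJ)/def2-SVP in the gas phase, in electronic energy, above the reactant at its lowest located minimum.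

Now we turn to the two ends of the step and take the levels in the same order. We begin with a reaction energy of 19.3 kcal/mol at B3LYP-D3(BJ)/def2-SVP in the gas phase, in electronic energy, between the separate, relaxed molecules of the two sides. Beside it goes a reaction energy of 12.4 kcal/mol at B3LYP-D3(BJ)/def2-TZVP//B3LYP-D3(BJ)/def2-SVP in the gas phase, in electronic energy, between the separate, relaxed molecules of the two sides. The third entry is a reaction energy of 19.2 kcal/mol at M06-2X/6-311+G(d,p)//B3LYP-D3(BJ)/def2-SVP in the gas phase, in electronic energy, between the separate, relaxed molecules of the two sides. Then we have a reaction energy of 21.2 kcal/mol at ωB97X-D/6-311+G(d,p)//B3LYP-D3(BJ)/def2-SVP in the gas phase, in electronic energy, between the separate, relaxed molecules of the two sides. We close this column with a reaction energy of 19.4 kcal/mol at ωB97M-V/def2-TZVP//B3LYP-D3(BJ)/def2-SVP in the gas phase, in electronic energy, between the separate, relaxed molecules of the two sides.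

Back to the barriers, and to our second question, how far each level stands from the geometry's own. We begin with the level that shares its functional name with the geometry's own: set against B3LYP-D3(BJ)/def2-SVP, B3LYP-D3(BJ)/def2-TZVP//B3LYP-D3(BJ)/def2-SVP lowers the barrier, counted from the reactant at its lowest located minimum, by 4.4 kcal/mol; both barriers are in electronic energy in the gas phase. We move along the board to the next one, where set against B3LYP-D3(BJ)/def2-SVP, M06-2X/6-311+G(d,p)//B3LYP-D3(BJ)/def2-SVP raises the barrier, counted from the reactant at its lowest located minimum, by 2.5 kcal/mol; both barriers are in electronic energy in the gas phase. For the level after that, set against B3LYP-D3(BJ)/def2-SVP, ωB97X-D/6-311+G(d,p)//B3LYP-D3(BJ)/def2-SVP raises the barrier, counted from the reactant at its lowest located minimum, by 4.7 kcal/mol; both barriers are in electronic energy in the gas phase. And for the final line on the board, set against B3LYP-D3(BJ)/def2-SVP, ωB97M-V/def2-TZVP//B3LYP-D3(BJ)/def2-SVP raises the barrier, counted from the reactant at its lowest located minimum, by 2.8 kcal/mol; both barriers are in electronic energy in the gas phase.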